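I read the drawing and go atom by atom. In `CCOc1cc[n:2][c:6]([N:4]=[N+:8]=[N-:5])c1` the ring nitrogen N2 sits directly beside C6. C6 carries a chain of three nitrogens: N4 on the ring carbon, then N8 with a formal positive charge, then N5 at the end with a formal negative charge. An ethoxy group sits on the ring carbon two bonds away from C6. The step as drawn is `CCOc1cc[n:2][c:6]([N:4]=[N+:8]=[N-:5])c1>>CCOc1cc[n:2]2[c:6](c1)[n:4][n:8][n:5]2`.

As drawn, from left to right, this step is an azide-tetrazole ring closure.

So N5 has to reach N2. N2-N5 is the new bond. The product carries a five-membered ring fused to the six-membered one, and it has lost its open chain. That much is settled by the drawing. Now the open questions. How high is the saddle point on the way there? Which number do I call the barrier, once several kinds of energy stand side by side? And where does the step end, relative to where it began?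

I fix the convention now. What follows is electronic energy at ωB97M-V/def2-TZVP on geometries from B3LYP-D3(BJ)/def2-SVP in the gas phase wherever nothing else is named, with each barrier counted from the reactant at its lowest located minimum.

I begin with the bare electronic energy. The calculation gives a 20.6 kcal/mol barrier in electronic energy above the reactant at its lowest located minimum at ωB97M-V/def2-TZVP//B3LYP-D3(BJ)/def2-SVP in the gas phase. Next I add zero-point energy, and that yields a 20.2 kcal/mol barrier in electronic energy with zero-point energy above the reactant at its lowest located minimum at ωB97M-V/def2-TZVP//B3LYP-D3(BJ)/def2-SVP in the gas phase. I take the step to enthalpy, and here I find a 19.5 kcal/mol barrier in enthalpy above the reactant at its lowest located minimum at ωB97M-V/def2-TZVP//B3LYP-D3(BJ)/def2-SVP in the gas phase. I check the same step at the geometry level. Going from electronic energy to enthalpy at B3LYP-D3(BJ)/def2-SVP in the gas phase lowers the barrier, counted from the reactant at its lowest located minimum, by 1.1 kcal/mol.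

The next kind is the one that enters the rate constant of a step: the reversible work of carrying the molecules from their start to the saddle point at fixed temperature and pressure. With all modes harmonic, I get a 21.1 kcal/mol barrier in free energy (harmonic, 1 atm) above the reactant at its lowest located minimum at ωB97M-V/def2-TZVP//B3LYP-D3(BJ)/def2-SVP in the gas phase. I change the treatment of the low modes, and I have a 21.0 kcal/mol barrier in free energy (low modes after Grimme, 1 atm) above the reactant at its lowest located minimum at ωB97M-V/def2-TZVP//B3LYP-D3(BJ)/def2-SVP in the gas phase. I go back to harmonic modes and switch the standard state, which brings a 21.1 kcal/mol barrier in free energy (harmonic, 1 M) above the reactant at its lowest located minimum at ωB97M-V/def2-TZVP//B3LYP-D3(BJ)/def2-SVP in the gas phase. I apply both changes at once and arrive at a 21.0 kcal/mol barrier in free energy (low modes after Grimme, 1 M) above the reactant at its lowest located minimum at ωB97M-V/def2-TZVP//B3LYP-D3(BJ)/def2-SVP in the gas phase.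

That leaves the end of the path. The step has a reaction energy of -4.3 kcal/mol in electronic energy between the minima at the two ends of the path at ωB97M-V/def2-TZVP//B3LYP-D3(BJ)/def2-SVP in the gas phase. It also has a reaction energy of 1.5 kcal/mol in electronic energy between the minima at the two ends of the path at B3LYP-D3(BJ)/def2-SVP in the gas phase.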